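Hydroxyl groups sit on two of the reacting carbons in `C=[C:8]([OH:9])/[CH:7]=[CH:1]/O>>C=[C:8]=[CH:7][CH:1](O)[OH:9]`. A carbon-oxygen bond forms, a carbon-oxygen bond breaks, a carbon-carbon single bond becomes a double bond and a carbon-carbon double bond becomes a single bond: this pattern the step shares with the other members of its class, steps that start from one molecule, all from two public data sets, all recomputed at one level. In the steps of one class the same bonds change and the same ones share an atom; the members have at most 10 non-hydrogen atoms. The starting molecule is a chain of four carbons with two carbon-carbon double bonds, joined through the single bond C8-C7. One double bond lies between C8 and an unlabelled methylene end; the other is C1-C7. C8 bears the hydroxyl group of O9 and no hydrogen. C7 bears one hydrogen and stands between the two carbons that carry oxygen. C1, the other end of the chain, bears one hydrogen and another hydroxyl group, which has no label. In the step the bond C8-O9 breaks and the new bond C1-O9 forms, so O9 ends up on the carbon that already carries an oxygen. C1-C7 drops to a single bond and C8-C7 rises to a double bond. At the saddle point C1, C7, C8 and O9 form a ring of four atoms. The product, `C=[C:8]=[CH:7][CH:1](O)[OH:9]`, is an allene: C8 now bears two double bonds and no oxygen, C7 bears one hydrogen, and C1 bears two hydroxyl groups and one hydrogen. In this class one molecule passes through the saddle point; its barriers here are measured from the minimum at the reactant end of the path, at B3LYP-D3(BJ)/def2-SVP, gas phase, on that level's own geometries and harmonic frequencies. Zero-point energy is what a molecule's vibrations keep at absolute zero; a barrier takes in its change from starting point to saddle point. A correction of -2.3 kcal/mol leads from this step's barrier of 71.8 kcal/mol in electronic energy to 69.5 kcal/mol with zero-point energy. The class is counted over 284 steps: their median correction is -2.5 kcal/mol, and four in five of them fall between -3.2 kcal/mol and -1.6 kcal/mol; the step told here lies inside that range. With 2.5 kcal/mol taken off, the electronic barrier met the barrier with zero-point energy within 0.9 kcal/mol in at least four of five counted steps; the same serves for a further step of the class. Applied here the rule yields 69.3 kcal/mol, the calculation 69.5 kcal/mol; that leaves 0.2 kcal/mol, which is inside the margin.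

How often such an estimate holds was counted on some computed cases of the class; for further cases it may hold less often.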